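Two bonds have to be made in `CC(=O)O/[CH:6]=[CH:8]\[CH:3]=[CH2:9].FC(F)C[CH:7]=[O:2]>>CC(=O)O[C@@H:6]1[CH:8]=[CH:3][CH2:9][C@H:7](CC(F)F)[O:2]1`: C9-C7 and C6-O2. C9 is the methylene end of the carbon chain, and C6 is its other end, the carbon that bears the acetoxy group. C7 is the aldehyde carbon, with O2 as its oxygen, and it carries the difluoroethyl group.

What becomes of the double bonds as drawn? C7-O2 drops to a single bond, and so do C9-C3 and C8-C6. C3-C8 rises to a double bond. The product holds a six-membered ring of O2, C6, C8, C3, C9 and C7, with the acetoxy group still on C6 and the difluoroethyl group still on C7.

As drawn, from left to right, this step is a hetero-Diels-Alder reaction of a diene with a heterodienophile.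

Where does the geometry come from? The saddle point and the minima on both sides were optimised at B3LYP-D3(BJ)/def2-SVP, in gas phase. At that saddle point the reacting atoms form a ring of six atoms, and the shape is exo. Every other level here is a single point on those geometries.

What does each change of level do to the barrier? For the energies from here on, unless the sentence names something else, read every energy as electronic energy at B3LYP-D3(BJ)/def2-SVP in the gas phase and every barrier as measured from the separated molecules. The levels come one functional after another, and within a functional one basis set after another.

Begin with this case: in electronic energy in the gas phase, the change from B3LYP-D3(BJ)/def2-SVP to B3LYP/6-31G(d)//B3LYP-D3(BJ)/def2-SVP raises the barrier, counted from the separated molecules, by 8.3 kcal/mol. The second case keeps that basis set: in electronic energy in the gas phase, the change from B3LYP-D3(BJ)/def2-SVP to B3LYP-D3(BJ)/6-31G(d)//B3LYP-D3(BJ)/def2-SVP moves the barrier, counted from the separated molecules, by 1.0 kcal/mol: the two values count as about the same. Another functional enters with the third case: in electronic energy in the gas phase, the change from B3LYP-D3(BJ)/def2-SVP to PBE0-D3(BJ)/def2-TZVP//B3LYP-D3(BJ)/def2-SVP raises the barrier, counted from the separated molecules, by 1.6 kcal/mol. Then comes one further functional, with two basis sets in turn: in electronic energy in the gas phase, the change from B3LYP-D3(BJ)/def2-SVP to ωB97X-D/6-311+G(d,p)//B3LYP-D3(BJ)/def2-SVP raises the barrier, counted from the separated molecules, by 5.5 kcal/mol. The last case stays with that name and takes the other basis set: in electronic energy in the gas phase, the change from B3LYP-D3(BJ)/def2-SVP to ωB97X-D/def2-TZVP//B3LYP-D3(BJ)/def2-SVP raises the barrier, counted from the separated molecules, by 7.2 kcal/mol.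

How high does the barrier itself stand at each of these levels? With the saddle point and the minima on both sides kept as optimised at B3LYP-D3(BJ)/def2-SVP, the barrier in electronic energy above the separated molecules in the gas phase comes to 19.7 kcal/mol at B3LYP-D3(BJ)/def2-SVP, 28.0 kcal/mol at B3LYP/6-31G(d), 18.7 kcal/mol at B3LYP-D3(BJ)/6-31G(d), 21.3 kcal/mol at PBE0-D3(BJ)/def2-TZVP, 25.2 kcal/mol at ωB97X-D/6-311+G(d,p) and 26.9 kcal/mol at ωB97X-D/def2-TZVP.

And what separates the two ends of the path, the open aldehyde and chain on one side and the closed ring on the other? The step has a reaction energy that comes to -30.6 kcal/mol between the separate, relaxed molecules of the two sides, in electronic energy at B3LYP-D3(BJ)/def2-SVP in the gas phase. Beside it stands a reaction energy that comes to -23.6 kcal/mol between the separate, relaxed molecules of the two sides, in electronic energy at B3LYP/6-31G(d)//B3LYP-D3(BJ)/def2-SVP in the gas phase. The third entry is a reaction energy that comes to -31.3 kcal/mol between the separate, relaxed molecules of the two sides, in electronic energy at B3LYP-D3(BJ)/6-31G(d)//B3LYP-D3(BJ)/def2-SVP in the gas phase. Next comes a reaction energy that comes to -33.0 kcal/mol between the separate, relaxed molecules of the two sides, in electronic energy at PBE0-D3(BJ)/def2-TZVP//B3LYP-D3(BJ)/def2-SVP in the gas phase. The fifth entry is a reaction energy that comes to -31.0 kcal/mol between the separate, relaxed molecules of the two sides, in electronic energy at ωB97X-D/6-311+G(d,p)//B3LYP-D3(BJ)/def2-SVP in the gas phase. The sequence closes with a reaction energy that comes to -29.7 kcal/mol between the separate, relaxed molecules of the two sides, in electronic energy at ωB97X-D/def2-TZVP//B3LYP-D3(BJ)/def2-SVP in the gas phase.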